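`Brc1ccc([C:10]([CH:8]=[C:3]=[O:7])=[O:2])cc1.CO[C:5]#[CH:1]`

Begin with what stays the same, because most of the two reactions does. You have one molecule in common, `Brc1ccc([C:10]([CH:8]=[C:3]=[O:7])=[O:2])cc1`, with the carbon C3 carrying O7, the carbon C8 beside it, and the carbonyl carbon C10 carrying O2. You also have an alkyne in both cases, with a terminal carbon C1 triple-bonded to C5. Two new bonds form in each reaction, O2-C5 and C3-C1, and a ring closes. Here is the methoxy reaction in full: `Brc1ccc([C:10]([CH:8]=[C:3]=[O:7])=[O:2])cc1.CO[C:5]#[CH:1]>>CO[c:5]1[o:2][c:10](-c2ccc(Br)cc2)[cH:8][c:3](=[O:7])[cH:1]1`.

So what is changed? Only the group on C5: a methoxy group in `C#COC`, a methyl group in `C#CC`. Where does it sit? Directly on an atom that gains a bond. That leaves you with some open questions. What happens to the barrier? How far has each new bond come at the transition state? How evenly do the two bonds change?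

Take the energy now. What follows is electronic energy at ωB97M-V/def2-TZVP on geometries from B3LYP-D3(BJ)/def2-SVP in the gas phase wherever nothing else is named, with each barrier counted from the separated molecules. In the calculation, going from the methyl member to the methoxy member lowers the barrier in electronic energy above the separated molecules at ωB97M-V/def2-TZVP//B3LYP-D3(BJ)/def2-SVP in the gas phase by 10.2 kcal/mol, from 19.6 kcal/mol to 9.4 kcal/mol.

Now look at the transition state of each member. Bond orders are Wiberg bond orders in the IAO basis, at B3LYP-D3(BJ)/def2-SVP. The group stands on C5, and the bond to ask about next is O2-C5. How far has it come? The share of its change in bond order that O2-C5 has made at the transition state of the methoxy member, 2%, is smaller than that at the transition state of the methyl member, 11%. And what about C3-C1, at the other end of the alkyne? The share of its change in bond order that C3-C1 has made at the transition state of the methyl member, 37%, is larger than that at the transition state of the methoxy member, 27%.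

Which of the two bonds is further along within each member? At the transition state of the methoxy member, O2-C5 is less advanced than C3-C1, and at the transition state of the methyl member, C3-C1 is further along than O2-C5. How do the two bonds stand on average? The mean share of their change in bond order that the two forming bonds have made at the transition state of the methoxy member, 15%, is smaller than that at the transition state of the methyl member, 24%, and the transition state is early in both members. And how evenly do they change? The synchronicity at the transition state of the methyl member, 0.45, is larger than that at the transition state of the methoxy member, 0.15.

Where does the step end? You arrive at the ring products, `COc1cc(=O)cc(-c2ccc(Br)cc2)o1` for the methoxy member and `Cc1cc(=O)cc(-c2ccc(Br)cc2)o1` for the methyl member. The reaction energy in electronic energy between the separate, relaxed molecules of the two sides at ωB97M-V/def2-TZVP//B3LYP-D3(BJ)/def2-SVP in the gas phase for the methyl member, -57.3 kcal/mol, is higher than that for the methoxy member, -70.7 kcal/mol.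

One more pair of barriers remains for you to set beside the pair you have already seen. The barrier in electronic energy above the separated molecules at B3LYP-D3(BJ)/def2-SVP in the gas phase for the methyl member, 12.0 kcal/mol, is higher than that for the methoxy member, 2.6 kcal/mol.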